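A: The forecaster thought of the thiourea at once on seeing this reaction: `[CH:6](=[CH:4]\c1ccc(OC)cc1)/C(N1C(=O)CCC1)=O.[CH:7]1=[CH:5]C[CH:3]=[CH:2]1.c1(cc(cc(NC(NC2CCCCC2)=S)c1)C(F)(F)F)C(F)(F)F>>C1[C@H:3]2[C@@H:6]([C@@H:4](c3ccc(OC)cc3)[C@@H:5]1[CH:7]=[CH:2]2)C(N1CCCC1=O)=O.FC(c1cc(C(F)(F)F)cc(NC(=S)NC2CCCCC2)c1)(F)F`. The reaction is a Diels-Alder reaction of an unsaturated carbonyl compound with a thiourea beside it. The forecaster reasoned that the thiourea would hold the two carbonyl oxygens through its two nitrogen-hydrogen donors. It reasoned that this binding would withdraw electron density from the imide-like unit and lower the acceptor orbital of the alkene.

B: Which end of the alkene did it single out?

A: The forecaster argued that the acyl group would polarize the alkene and make C4 the electrophilic end. It expected the diene terminus C5 to attack C4 first. It expected C4-C5 to be clearly more advanced than C6-C3 at the transition state. The forecaster reasoned that negative charge would build up on the enolate-like acyl unit before ring closure, so the bond at C6 should be the less advanced one.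

B: And the para-methoxyphenyl group on C4?

A: The forecaster thought that its donation could stabilize positive character at C4. It expected the same group to reduce the electrophilicity of the alkene. Conjugation between the ring and the alkene should be partly given up, and the forecaster expected that cost to raise the barrier.

B: How did it weigh all that for the barrier?

A: The forecaster pictured the diene stacked against the activated substrate before reaction. It reasoned that no gain from association would offset the intrinsic cost. It judged that activation by the thiourea would balance against the deactivating aryl group.

B: What does the calculation say?

A: The energies and coordinates were taken from OrbMol v2, which is a neural network potential. The potential mimics ωB97M-V with def2-TZVPD. Geometries and energies both carry a correction from a small network trained on like steps at the potential's target DFT level. The measure is gas-phase electronic energy, from the minimum at the start of the path; at the start of the path the molecules lie together as one complex. For this step the computation shows an activation barrier of 18.5 kcal/mol. The blind guess of 17.0 kcal/mol for the barrier turned out 1.5 kcal/mol too low. The barrier counts from one conformer and arrangement of the partners, and a lower one may exist.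

B: And the reaction energy?

A: This step carries a -19.5 kcal/mol reaction energy between the two end minima, where the products remain together as one complex.

B: Now the bonds among the reacting carbons.

A: Bond orders are of Wiberg's kind, by GFN2-xTB. As drawn, C4-C5 and C6-C3 form, C4-C6, C5-C7 and C2-C3 each drop to a single bond, and C7-C2 becomes double. The alkene unit shows a bond order of 1.38 for C4-C6 at the transition state. In the diene unit the calculation shows a bond order of 1.43 for C5-C7, a bond order of 1.40 for C7-C2 and a bond order of 1.50 for C2-C3.

B: What are the new bonds like in the product?

A: The product has C4-C5 measuring 1.57 Å at the product end and a C6-C3 distance of 1.57 Å in the path's last minimum.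

B: And at the saddle point?

A: The computation gives a bond order of 0.38 for C4-C5 at the saddle point and a C4-C5 distance of 2.08 Å in the transition state. The guess of 2.10 Å for C4-C5 came out 0.02 Å too long.

B: The other new bond?

A: It comes with a bond order of 0.24 for C6-C3 and a C6-C3 distance of 2.33 Å at the saddle. The forecast of 2.65 Å for C6-C3 lay 0.32 Å too long. A hydrogen bond that is not drawn joins a hydrogen on nitrogen of the aryl cyclohexyl thiourea to a carbonyl oxygen (two bonds from C6) at all three points. Not drawn is a hydrogen bond at the transition state and at the end, from another hydrogen on nitrogen of the aryl cyclohexyl thiourea to a carbonyl oxygen (two bonds from C6). These hydrogen bonds go to the same oxygen, so the guess that the thiourea would hold both carbonyl oxygens is not borne out in this arrangement. The carbonyl group on the alkene lies under the diene (endo), and the other approach is not told here.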